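`C1Cn2c1n[cH:1][cH:3]2>>C1CN2C1=[N+]=[C-:1][CH2:3]2` is the first reaction and `[H]/[N:6]=[C:10](/[C:7](O)=[CH:11]\C)[NH:4]C>>C[CH:11]([C:7](O)=[C:10]=[NH:6])[NH:4]C` the second reaction. When zero-point energy, thermal terms and a change of standard state are laid one by one upon the electronic barrier of each, do the two barriers stay in the order and at the distance from one another with which they began?

The reactant of the first reaction, `C1Cn2c1n[cH:1][cH:3]2`, is a bicyclic molecule. An imidazole ring of five atoms, two of them nitrogen, shares one edge with a ring of four atoms, which is completed by two methylene groups. The five-membered ring holds two carbon atoms that each bear one hydrogen. C1 is bonded to the nitrogen that belongs to the five-membered ring alone, and it carries H1. C3 is bonded to the nitrogen shared by both rings, and it carries a hydrogen of its own. C1 and C3 are neighbours. The bond C1-H1 breaks and the bond C3-H1 forms. The hydrogen moves from one ring carbon to the adjacent one. C1-C3 drops to a single bond. At the transition state the reacting atoms C1, H1 and C3 form a ring of three atoms. In the product, `C1CN2C1=[N+]=[C-:1][CH2:3]2`, C3 has become a methylene group. C1 bears no hydrogen and carries a formal negative charge. The nitrogen next to C1 carries a formal positive charge and is drawn with a double bond to each of its two carbon neighbours. Both rings of the reactant are still present.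

The reactant of the second reaction, `[H]/[N:6]=[C:10](/[C:7](O)=[CH:11]\C)[NH:4]C`, is an open chain. C10 is the carbon of an amidine group: it is doubly bonded to N6, which bears a hydrogen, and singly bonded to N4, which bears a hydrogen and a methyl group. C10 is also bonded to C7, which carries a hydroxyl group and a double bond to C11. C11 bears a hydrogen and a methyl group. The bond N4-C10 breaks and the bond N4-C11 forms. The methylamino group passes from one end of the carbon chain C10, C7, C11 to the other end. C7-C11 drops to a single bond and C10-C7 rises to a double bond. Four of the five named atoms form a ring at the transition state, and C10-N6, a bond that is drawn double on both sides and changes only in its computed order, lies outside that ring. In the product, `C[CH:11]([C:7](O)=[C:10]=[NH:6])[NH:4]C`, C11 is a saturated carbon bonded to a hydrogen, a methyl group, N4 and C7. C10 holds two cumulated double bonds, one to C7 and one to N6, and these two atoms are its only neighbours. The hydroxyl group remains on C7, and the structure is drawn free of formal charges.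

Read off the drawings, the two reactions share several features. Each is an isomerisation in which something bonded to one carbon ends on another carbon, and each turns a carbon-carbon bond of the unsaturated part of the reactant into a single bond. Each product contains an atom with two cumulated double bonds that the reactant lacked. There are several differences too. What migrates is a hydrogen atom in the first reaction and a methylamino group, bound through nitrogen, in the second reaction. The hydrogen goes to the adjacent carbon; the methylamino group goes to the next carbon but one. The first reaction takes place on a fused ring system and ends in a structure drawn with separated formal charges; the second reaction takes place on an open chain that bears a hydroxyl group. The central atom of the cumulated unit is nitrogen in the first product and carbon in the second. As to the kind of atoms involved, in the first reaction a hydrogen is among the atoms whose bonds form or break, in the second reaction none is; both start from one molecule and end as one.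

The level is ωB97M-V/def2-TZVP on geometries from B3LYP-D3(BJ)/def2-SVP in the gas phase throughout; each barrier is counted from the minimum at the reactant end of the path. Temperature 298.15 K; zero-point and thermal terms from the frequencies at B3LYP-D3(BJ)/def2-SVP. From electronic energy to free energy, the first reaction's barrier in kcal/mol reads 75.4, 71.7 (zero-point energy added), 71.7 (enthalpy), 72.1 (free energy, harmonic, 1 atm), 71.8 (free energy, low modes after Grimme, 1 M). The barrier of the second reaction, kind by kind, in kcal/mol: 75.1 (electronic energy), 73.0 (with zero-point energy), 72.8 (enthalpy), 73.8 (free energy, harmonic, 1 atm), 73.5 (free energy, low modes after Grimme, 1 M).

What does the zero-point energy do to each barrier? In the calculation, adding zero-point energy moves the first reaction's barrier by -3.7 kcal/mol and the second reaction's by -2.1 kcal/mol: the first reaction's step is the lower by 1.6 kcal/mol. The next step leads from enthalpy to free energy: going from enthalpy to free energy (harmonic, 1 atm) moves the first reaction's barrier by +0.4 kcal/mol and the second's by +1.0 kcal/mol: about the same step in both. From 1 atm to 1 M neither free-energy barrier moves: in each reaction one species becomes one saddle point. How do the two zero-point steps stand among those of other computed reactions of their kinds? -3.7 kcal/mol is the first reaction's zero-point step; the 2,900 computed reactions from one molecule with a hydrogen among the atoms whose bonds form or break have a median of -3.7 kcal/mol, with the first tenth at -5.5 kcal/mol and the last at -2.6 kcal/mol: it lies between the two tenths. Among the 4,051 computed reactions from one molecule with no hydrogen among the atoms whose bonds form or break the zero-point step has a median of -1.8 kcal/mol and its first and last tenth at -3.3 kcal/mol and -0.8 kcal/mol: the second reaction's, -2.1 kcal/mol, lies between these two tenths. The two barriers, within 1.0 kcal/mol of each other in electronic energy, lie 1.7 kcal/mol apart in free energy (low modes after Grimme, 1 M), the second reaction's the higher. Is the relation of the two zero-point steps a common one among such pairs? As in 81 of 100 pairs of this kind, the reaction with a hydrogen among the atoms whose bonds form or break has the lower zero-point step.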